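Two bonds have to be made and two broken in `FC(F)[CH2:5][OH:7].C[C:4](C(F)F)=[O:3]>>FC(F)[CH:5]=[O:7].C[C@H:4](C(F)F)[OH:3]`: H5-C4 and H7-O3 form, H5-C5 and O7-H7 break. The step drawn here, read from left to right, is an uncatalysed transfer of two hydrogens from an alcohol to a carbonyl group. Trust nothing yet, and check the drawing atom by atom. In `[OH:7][CH2:5]C(F)F`, C5 carries H5 and a difluoromethyl group, and O7 carries H7. In `C[C:4](=[O:3])C(F)F`, C4 carries a methyl group, a difluoromethyl group and the doubly bonded O3. On the right, C5-O7 rises to a double bond in `[O:7]=[CH:5]C(F)F`, and C4-O3 drops to a single bond in `C[C@@H:4]([OH:3])C(F)F`. The two difluoromethyl groups stay in place, on C5 and on C4, and the methyl group stays on C4. So H5 has to pass from C5 to C4, and H7 has to pass from O7 to O3, each of them crossing between two separate molecules. A drawing of the two ends says nothing on what lies between them, and a sceptic asks for the terms of any number ahead of the number itself.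

Unless the sentence names something else, read every energy as electronic energy at B3LYP-D3(BJ)/def2-SVP in the gas phase and every barrier as measured from the complex of the two partners. For the bonds, by bond order is meant the Wiberg bond order in the IAO basis.

Where does the transition state lie? The transition state lies at 42% of the stretch of the path in which the bonds change. What holds H5 and H7 at that point? At 42% of the stretch of the path in which the bonds change, the electronic energy at B3LYP-D3(BJ)/def2-SVP in the gas phase is 32.7 kcal/mol above the complex of the two partners, with H5-C4 at 1.36 Å (bond order 0.44), H7-O3 at 1.15 Å (0.49), H5-C5 at 1.33 Å (0.47), O7-H7 at 1.24 Å (0.38). How high is the barrier? The climb comes out as a barrier of 32.7 kcal/mol at B3LYP-D3(BJ)/def2-SVP in the gas phase, in electronic energy, above the complex of the two partners. Beside it stands a barrier of 38.7 kcal/mol at ωB97M-V/def2-TZVP//B3LYP-D3(BJ)/def2-SVP in the gas phase, in electronic energy, above the complex of the two partners. Is this transition state early, late or central, judged by the bonds themselves? Early or late is judged here by the bond orders: on average the four forming and breaking bonds have come 52% of their way at the transition state (early under 40%, late over 60%), which makes it central; the place on the way, in per cent of the stretch, is a second measure.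

Do H7-O3 and H5-C4 change together, or one after the other? Along the path H7-O3 and H5-C4 change together. Can that be checked bond by bond? H7-O3 is half changed at 40% of the stretch of the path in which the bonds change, and H5-C4 is half changed at 42% of that stretch. And the two bonds at H5, has one got further than the other at the transition state? At the transition state, H5-C5 and H5-C4 are about equally far along. And the two bonds at H7? H7-O3 and O7-H7 are about equally far along at the transition state.

Further along the stretch, which atoms hold H5 and H7? At 94% of the stretch of the path in which the bonds change, the electronic energy at B3LYP-D3(BJ)/def2-SVP in the gas phase is 17.7 kcal/mol above the complex of the two partners, with H5-C4 at 1.11 Å (bond order 0.85), H7-O3 at 0.98 Å (0.79), H5-C5 at 1.84 Å (0.07), O7-H7 at 1.76 Å (0.08). From the point at 94% of that stretch the energy has 6.5 kcal/mol yet to fall to the minimum at the product end of the path. The calculation gives a reaction energy of 11.2 kcal/mol at B3LYP-D3(BJ)/def2-SVP in the gas phase, in electronic energy, between the minima at the two ends of the path.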